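The question is which bonds change in the step `CC[CH:9](CC)[CH2:4][S@+:2](C)[CH2-:8]>>C[S:2][CH3:8].CC[C:9](CC)=[CH2:4]`, and where that step stands within its class. H9-C8 has to form, while H9-C9 and C4-S2 have to break. As drawn, from left to right, this step is an alpha',beta elimination of a free sulfonium ylide over five centres, the ylide carbon taking the beta hydrogen, giving an alkene and a sulfide. The reactant `[CH2-:8][S@@+:2](C)[CH2:4][CH:9](CC)CC` carries a formal positive charge on S2 and a formal negative charge on C8, a methylene end. S2 also bears a methyl group and C4, a methylene carbon joined to C9. C9 bears H9 and two ethyl groups. On the product side stand two neutral molecules. The sulfide `C[S:2][CH3:8]` is dimethyl sulfide: S2 is bonded to a methyl group and to C8, and C8 carries the former H9 among its three hydrogens. The alkene `[CH2:4]=[C:9](CC)CC` has C4 as its methylene end. C9-C4 rises to a double bond, and C9 carries the two ethyl groups. The two levels differ in how the energy is computed, not in the structures: the geometries are those of B3LYP-D3(BJ)/def2-SVP; a reaction energy is the difference between the separate, relaxed molecules of the two sides; the comparison is of electronic energies in the gas phase. For this step the calculation gives a reaction energy of -40.7 kcal/mol at B3LYP/def2-SVP and of -33.4 kcal/mol at B3LYP-D3(BJ)/def2-SVP, a shift of +7.3 kcal/mol. Within the class, over 62 counted steps, the median shift is +7.5 kcal/mol and eight of ten fall between +5.4 kcal/mol and +10.6 kcal/mol; among those counted, this step lies inside that span. Given a further step of the class, its reaction energy at B3LYP/def2-SVP plus 7.5 kcal/mol stands for the one at B3LYP-D3(BJ)/def2-SVP, give or take 3.1 kcal/mol, that span's farthest reach from its median; the margin tells how well the one level can stand in for the other in this class, not how accurate either is. This step by the rule: -40.7 kcal/mol plus 7.5 kcal/mol comes to -33.2 kcal/mol; the calculation at B3LYP-D3(BJ)/def2-SVP has -33.4 kcal/mol, a gap of 0.2 kcal/mol, inside the margin; taken over unchanged, the value at B3LYP/def2-SVP would lie 7.3 kcal/mol from the one at B3LYP-D3(BJ)/def2-SVP.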